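`c1ccc([CH:3]=[N+:7]=[N-:8])cc1.C[C:5]#[C:9]CO`

When only the group on C3 changes in this ring closure, what else changes along with the barrier?

Begin with the ring, which has five atoms: C3, N7, N8, C9 and C5. You can trace them in the phenyl member as drawn, `c1ccc([CH:3]=[N+:7]=[N-:8])cc1.C[C:5]#[C:9]CO>>C[C:5]1=[C:9](CO)[N:8]=[N:7][C@H:3]1c1ccccc1`. Reading from that drawing, C3-C5 and N8-C9 are the two bonds that form. They join the two ends of the chain C3, N7, N8 to the two carbons of the triple bond. C3-N7 drops to a single bond, and C5-C9 is drawn triple on the left and double on the right. The same ring of five atoms closes in all four members.

One partner serves all four: `C[C:5]#[C:9]CO`, with a methyl group on C5 and a hydroxymethyl group on C9. The other partner is the one that varies. Beside the phenyl compound `[N-:8]=[N+:7]=[CH:3]c1ccccc1` stand the acetyl compound `CC(=O)[CH:3]=[N+:7]=[N-:8]`, the methyl compound `C[CH:3]=[N+:7]=[N-:8]` and the hydrogen compound `[CH2:3]=[N+:7]=[N-:8]`. In each of them the varied group sits directly on C3, at one end of the new bond C3-C5, while N8 stands two bonds away from C3. The drawings also let you sort the members. In the hydrogen member C3 carries two hydrogens, and in the other three it carries one hydrogen and one carbon group and becomes a stereocentre in the product. The phenyl and acetyl groups are attached through an unsaturated carbon, the methyl group through a saturated one.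

So how high is the barrier in each member, and which other quantity moves with it? One convention before the energies: the setting, unless another is named: electronic energy, ωB97M-V/def2-TZVP//B3LYP-D3(BJ)/def2-SVP, the gas phase, with a barrier measured from the separated molecules. Take the phenyl and acetyl members, the pair with an unsaturated carbon on C3: the barrier in electronic energy above the separated molecules at ωB97M-V/def2-TZVP//B3LYP-D3(BJ)/def2-SVP in the gas phase for the phenyl member, 16.4 kcal/mol, is lower than that for the acetyl member, 18.8 kcal/mol. The methyl and hydrogen members make up the other pair: the barrier in electronic energy above the separated molecules at ωB97M-V/def2-TZVP//B3LYP-D3(BJ)/def2-SVP in the gas phase for the methyl member, 15.2 kcal/mol, is lower than that for the hydrogen member, 17.8 kcal/mol. All four lie within a range of 3.6 kcal/mol between the lowest and the highest value of the barrier in electronic energy above the separated molecules at ωB97M-V/def2-TZVP//B3LYP-D3(BJ)/def2-SVP in the gas phase in the series.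

Now look at the whole reaction, from the separate molecules to the finished ring. In rising order of the reaction energy in electronic energy between the separate, relaxed molecules of the two sides at ωB97M-V/def2-TZVP//B3LYP-D3(BJ)/def2-SVP in the gas phase: the methyl member, -59.7 kcal/mol; the hydrogen member, -57.4 kcal/mol; the phenyl member, -54.5 kcal/mol; the acetyl member, -50.3 kcal/mol. Does the reaction energy go along with the barrier here?

Among the four members, in four of the five pairs that differ in both, the lower barrier in electronic energy above the separated molecules at ωB97M-V/def2-TZVP//B3LYP-D3(BJ)/def2-SVP in the gas phase goes with the lower reaction energy between the separate, relaxed molecules of the two sides, in the other one with the higher.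

Now to the transition state. C3-C5 has the varied group at one end. In rising order of the length of C3-C5 at the transition state: the hydrogen member, 2.21 Å; the methyl member, 2.25 Å, and the phenyl member, 2.25 Å, and the acetyl member, 2.27 Å, about the same. N8-C9 is the other new bond. The optimised structures have N8-C9 measuring 2.29 Å at the transition state of the phenyl member and N8-C9 measuring 2.21 Å at the transition state of the acetyl member. The remaining two structures have N8-C9 measuring 2.38 Å at the transition state of the methyl member and N8-C9 measuring 2.41 Å at the transition state of the hydrogen member. Does the N8-C9 distance go along with the barrier here?

Among the four members, in three of the four pairs that differ in both, the lower barrier in electronic energy above the separated molecules at ωB97M-V/def2-TZVP//B3LYP-D3(BJ)/def2-SVP in the gas phase goes with the longer N8-C9 distance at the transition state, in the other one with the shorter; in one further pair the barrier differs though that distance does not.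

Now to the two new bonds once more. For this part, the bond orders are of Wiberg's kind, in the IAO basis, at B3LYP-D3(BJ)/def2-SVP. How far have they come? The transition state is early in all four members. The two forming bonds have made 27% of their change in bond order on average at the transition state of the phenyl member, and the two forming bonds have made 28% of their change in bond order on average at the transition state of the acetyl member. In the other pair, the two forming bonds have made 26% of their change in bond order on average at the transition state of the methyl member, and the two forming bonds have made 26% of their change in bond order on average at the transition state of the hydrogen member. How evenly do the two new bonds share that change in each member? In rising order of the synchronicity at the transition state: the hydrogen member, 0.81, and the methyl member, 0.84, about the same; the phenyl member, 0.90; the acetyl member, 0.96.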